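On the alkene `C[C:4](C)=[CH:3][N+](=O)[O-]`, C3 carries the nitro group and one hydrogen, while C4 carries two methyl groups. On the azide `CC(C)[N:7]=[N+:8]=[N-:5]`, N7 carries the isopropyl group, N8 stands in the middle of the chain, and N5 at its end bears no group at all. Drawn whole for this member, the reaction is `CC(C)[N:7]=[N+:8]=[N-:5].C[C:4](C)=[CH:3][N+](=O)[O-]>>CC(C)[N:7]1[N:8]=[N:5][C:4](C)(C)[C@H:3]1[N+](=O)[O-]`.

Which bonds have to change? Two bonds form: N7-C3 and N5-C4. N7-N8 drops to a single bond, and C3-C4 drops to a single bond. The product `CC(C)[N:7]1[N:8]=[N:5][C:4](C)(C)[C@H:3]1[N+](=O)[O-]` holds a ring of five atoms: N7, N8, N5, C4 and C3. The reacting atoms already form a ring of five atoms at the transition state.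

What differs from member to member? The alkene stays the same in all six, and only the group on N7 varies. That group sits directly on a reacting atom, so every change stands right next to the new N7-C3 bond.

The six groups fall into three sorts as drawn. The isopropyl group joins N7 through a saturated carbon. Four members have a benzene ring on N7 with one substituent: `[N-:5]=[N+:8]=[N:7]c1ccc(F)cc1` and `[N-:5]=[N+:8]=[N:7]c1ccc(Cl)cc1` carry a halogen opposite the ring carbon bonded to N7, `N#Cc1ccc([N:7]=[N+:8]=[N-:5])cc1` carries a cyano group in that same place, and `[N-:5]=[N+:8]=[N:7]c1cccc(F)c1` carries fluorine at position 3 of the ring. In `[N-:5]=[N+:8]=[N:7]c1c(F)c(F)c(F)c(F)c1F` the ring has five fluorine atoms, and two of them flank the ring carbon bonded to N7.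

What should such a change do to the barrier? The forecaster reasoned that the ranking would turn only on the group at N7. The forecaster pictured the alkene as a strongly electron-poor partner that would accept electrons from the azide, with N5 attacking C4, but mistook N5 for the nucleophilic end, which in an azide is the substituted nitrogen, N7. It argued that whatever raised the electron density on the azide should make the barrier smaller, and that whatever drained it should make the barrier bigger.

From there the order would follow group by group. The forecaster judged that the isopropyl group would give the most nucleophilic azide and expected the smallest barrier there. Among the rings, the 4-fluorophenyl member was expected to come next because its fluorine should give back part of what it pulled away. The 4-chlorophenyl member should sit slightly above it, with a weaker give-back expected from chlorine. The 3-fluorophenyl member should be higher again, since it would have only the inductive drain. The 4-cyanophenyl member was expected above that because the cyano group should withdraw both inductively and through the ring. The forecaster expected the highest barrier for the pentafluorophenyl member, with five fluorine atoms pulling on the ring.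

How high are the barriers? What follows is electronic energy at ωB97M-V/def2-TZVP on geometries from B3LYP-D3(BJ)/def2-SVP in the gas phase, with each barrier counted from the separated molecules, wherever nothing else is named. The blind forecast that the barriers would rise in the order the isopropyl member, the 4-fluorophenyl member, the 4-chlorophenyl member, the 3-fluorophenyl member, the 4-cyanophenyl member and the pentafluorophenyl member does not hold: in rising order of the barrier in electronic energy above the separated molecules at ωB97M-V/def2-TZVP//B3LYP-D3(BJ)/def2-SVP in the gas phase: the pentafluorophenyl member, 18.4 kcal/mol; the 4-fluorophenyl member, 19.8 kcal/mol, and the isopropyl member, 19.8 kcal/mol, and the 4-chlorophenyl member, 20.1 kcal/mol, and the 3-fluorophenyl member, 20.5 kcal/mol, and the 4-cyanophenyl member, 20.6 kcal/mol, about the same. The calculation leaves a range of 2.2 kcal/mol between the lowest and the highest value of the barrier in electronic energy above the separated molecules at ωB97M-V/def2-TZVP//B3LYP-D3(BJ)/def2-SVP in the gas phase in the series.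

Now the other end of the step: how much energy does ring closure give in each member? In the calculation, in rising order of the reaction energy in electronic energy between the separate, relaxed molecules of the two sides at ωB97M-V/def2-TZVP//B3LYP-D3(BJ)/def2-SVP in the gas phase: the 3-fluorophenyl member, -33.7 kcal/mol, and the pentafluorophenyl member, -33.7 kcal/mol, and the 4-cyanophenyl member, -33.6 kcal/mol, and the 4-chlorophenyl member, -33.4 kcal/mol, and the isopropyl member, -33.4 kcal/mol, and the 4-fluorophenyl member, -33.3 kcal/mol, about the same.

What do the two new contacts look like at the saddle point? In the optimised structures, N7-C3 at the transition state of the isopropyl member, 2.11 Å, is longer than N5-C4, 2.02 Å. Among the rings, N5-C4 at the transition state of the pentafluorophenyl member, 2.00 Å, is shorter than N7-C3, 2.14 Å. The next two rings have N7-C3 at 2.16 Å and N5-C4 at 2.00 Å at the transition state of the 4-fluorophenyl member and N7-C3 at 2.16 Å and N5-C4 at 2.00 Å at the transition state of the 4-chlorophenyl member. The computed geometries also show N7-C3 at 2.15 Å and N5-C4 at 2.00 Å at the transition state of the 4-cyanophenyl member and N7-C3 at 2.15 Å and N5-C4 at 2.00 Å at the transition state of the 3-fluorophenyl member.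

How far along the path does that saddle point stand? The bond orders are of Wiberg's kind, in the IAO basis and the charges are IAO charges, at B3LYP-D3(BJ)/def2-SVP. The transition state is early in all six members. N7-C3 stands at 33% of its change in bond order at the transition state of the isopropyl member, and N5-C4 stands at 44% of its change in bond order. N7-C3 stands at 31% of its change in bond order at the transition state of the pentafluorophenyl member, and N5-C4 stands at 46% of its change in bond order.

Last comes the charge on the nitrogen atoms of the azide chain, starting at its free end. At N5, in rising order of the charge on N5 at the transition state: the isopropyl member, -0.18 e; the 3-fluorophenyl member, -0.15 e, and the 4-chlorophenyl member, -0.15 e, and the 4-fluorophenyl member, -0.15 e, and the 4-cyanophenyl member, -0.14 e, and the pentafluorophenyl member, -0.14 e, about the same. At N7, the group's own atom of attachment, the calculation has a charge of -0.18 e on N7 at the transition state of the isopropyl member and a charge of -0.16 e on N7 at the transition state of the pentafluorophenyl member.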